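Bromoketene, `O=[C:3]=[CH:8]Br`, carries a bromine atom on its terminal carbon C8, which is double-bonded to the central carbon C3. The second molecule, `C1CO[CH:4]=[CH:9]C1`, is a six-membered cyclic enol ether: the ring oxygen stands on the alkene carbon C4, and a ring methylene group stands on the other alkene carbon, C9. The product side holds a single molecule, `O=[C:3]1[C@@H:8](Br)[C@@H:9]2CCCO[C@H:4]12`. The step drawn here, read from left to right, is a [2+2] cycloaddition of a ketene with an alkene to a cyclobutanone. Two bonds are new on the product side, both between carbon atoms: C8-C9 joins the bromine-bearing ketene carbon to the alkene carbon with the methylene group, and C3-C4 joins the central ketene carbon to the alkene carbon with the ring oxygen. No bond is lost outright. C8-C3, the carbon-carbon double bond of the ketene, drops to a single bond, and C4-C9, the alkene bond of the ring, drops to a single bond as well. C3 ends as the carbonyl carbon of the cyclobutanone. C8 and C4, the carbons bearing the bromine atom and the ring oxygen, share no bond in the product. The product is a bicycle in which a four-membered ring and a six-membered ring share one edge. Its drawing fixes one configuration at each of three stereocentres: C8, C9 and C4. The class is one in which two molecules become one; a reaction energy here is the product side's energy less the reactant side's, taken between the separate, relaxed molecules of the two sides; a single level serves throughout, B3LYP-D3(BJ)/def2-SVP in the gas phase, for geometries and harmonic frequencies too; 298.15 K, every species an ideal gas at 1 atm. The correction of this step is +17.1 kcal/mol: its reaction energy is -26.5 kcal/mol in electronic energy and -9.4 kcal/mol in free energy. Two molecules end as one, so free motion has turned into vibration: the entropy term alone comes to +14.3 kcal/mol; beside the entropy term stands +2.8 kcal/mol of zero-point energy and thermal enthalpy. For the 22,021 computed steps of whatever class in which two molecules become one, the largest with 28 non-hydrogen atoms, the median correction is +18.1 kcal/mol, four in five from +16.1 kcal/mol to +19.7 kcal/mol; without a class to go by, the estimate is the electronic reaction energy plus 18.1 kcal/mol, give or take 2.0 kcal/mol. That margin comes from the classes counted, most of them cycloadditions, and does not hold for every class: many steps that join two molecules add only about 15 kcal/mol. Narrowed to this class (85 counted steps) the median correction is +17.1 kcal/mol and four in five fall between +16.0 kcal/mol and +18.3 kcal/mol; the step told here stands inside that range. On a further step of the class the estimate of the reaction energy in free energy is its electronic reaction energy plus 17.1 kcal/mol, give or take 1.2 kcal/mol (how far that range reaches from its median); both margins are on the correction between the two kinds of energy, neither on the level's own error. For this step the coarser estimate is -8.4 kcal/mol, the computed value -9.4 kcal/mol: 1.0 kcal/mol away, inside the coarser rule's margin of 2.0 kcal/mol. With the class's median, -26.5 kcal/mol plus 17.1 kcal/mol, the estimate for this step, -9.4 kcal/mol, meets the computed value to the tenth; the nearer estimate is the class's.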